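`CC[N:7]=[N+:2]=[N-:1].c1ccc(C[C:9]#[CH:4])nc1>>CC[n:7]1[n:2][n:1][c:9](Cc2ccccn2)[cH:4]1`

`CC[N:7]=[N+:2]=[N-:1].COC(=O)CC[C:9]#[CH:4]>>CC[n:7]1[n:2][n:1][c:9](CCC(=O)OC)[cH:4]1`

Each of the two reactions drawn here, read from left to right, is a 1,3-dipolar cycloaddition of an azide to an alkyne.

Both reactions share the same azide, ethyl azide, whose chain of three nitrogens runs from N7, which carries the ethyl group, through N2 to the end atom N1. Both also share the same kind of alkyne: C4 carries a hydrogen, C9 carries a methylene carbon, and a triple bond joins the two. Two bonds form, N7-C4 and N1-C9, and none breaks, so N7, N2, N1, C9 and C4 close into a ring. The C4-C9 triple bond ends as a bond of that ring. The one group that is changed stands on the methylene carbon, one atom away from C9. In the 2-pyridyl member, this carbon carries a pyridine ring, attached through the ring carbon next to the ring nitrogen. In the (methoxycarbonyl)methyl member, it carries a second methylene carbon, which bears a methyl ester. Neither group is bonded directly to an atom that takes up a new bond. Each product is a triazole, a five-membered ring of three nitrogens and two carbons, with the ethyl group on N7, a hydrogen on C4 and the methylene carbon with its group on C9.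

No lower barrier is named where the two lie within 1.0 kcal/mol; the two barriers have the same kind of zero: the separated molecules; every barrier below is an electronic energy at B3LYP-D3(BJ)/def2-SVP; the geometries come from the gas phase for both media.

In the gas phase the calculation gives 14.6 kcal/mol for the 2-pyridyl member and 12.8 kcal/mol for the (methoxycarbonyl)methyl member, a gap of 1.8 kcal/mol with the (methoxycarbonyl)methyl member as the lower.

For the 2-pyridyl member the barrier in a conductor-like polarizable continuum model of acetonitrile is 16.0 kcal/mol, for the (methoxycarbonyl)methyl member it is 15.4 kcal/mol; the gap, 0.6 kcal/mol, is too close to call.

With the change of medium the 2-pyridyl member's barrier moves by +1.4 kcal/mol and the (methoxycarbonyl)methyl member's by +2.6 kcal/mol; the gap, the (methoxycarbonyl)methyl member's barrier less the 2-pyridyl member's, goes from -1.8 kcal/mol to -0.6 kcal/mol: a move of 1.2 kcal/mol.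

With 420 pairs of 327 reactions of this class counted, the median size of a barrier's move is 2.0 kcal/mol, that of a gap's move 0.3 kcal/mol; 0.8 kcal/mol or less is the move of eight gaps in ten; among the 226 pairs with a called gap in the gas phase the order is the same in the conductor-like model of acetonitrile for 185, the other way round for none and too close to call for 41; this pair is one of those counted.

Turning to a further pair of the class, the estimate of the gap in the conductor-like model of acetonitrile is the gap in the gas phase, to within 0.8 kcal/mol in eight cases of ten; the barriers themselves move at least twice as far: 2.0 kcal/mol in the median against 0.3 kcal/mol; what is counted is what the change of medium does to a pair's gap, not the error of the continuum model.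

This pair's own move of the gap, 1.2 kcal/mol, lies beyond the 0.8 kcal/mol that covers eight cases of ten; and the order that is called in the gas phase cannot be called in the conductor-like model of acetonitrile.

How often such an estimate holds was counted on some computed cases of the class; for further cases it may hold less often.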